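What does it cost to take this ring apart? The step in question is `C1CC([C@H:9]2[CH:2]=[N:5][CH2:3]2)C1>>C1CC(/[CH:9]=[CH:2]\[N:5]=[CH2:3])C1`. The step drawn here, read from left to right, is a four-electron ring opening of a 1-azetine.

Before any energy, a sceptic wants the drawn facts straight. The left-hand structure holds two rings of four atoms, one all carbon, the other with a nitrogen in it. The azetine ring runs C9, C2, N5, C3. C2 and N5 share the double bond, C3 is a methylene carbon tied to N5, and C9 carries a hydrogen and the all-carbon ring. On the right the same four atoms form an open chain. C9-C3 breaks. C9-C2 rises to a double bond, N5-C3 rises to a double bond, and C2-N5 drops to a single bond. That makes one bond broken and three bonds changing order, and the drawing is silent on how those changes are shared out along the path. Does the ring bond stretch alone while the others wait? Does electron density move between the two carbons that part company? How high is the climb, and where does it end?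

Start with the length, which is the easiest thing to check. The optimised structures have C9-C3 measuring 1.56 Å at the reactant end of the path and C9-C3 measuring 2.15 Å at the transition state. A length speaks for one bond, and what has to be known next is the state of all four. Charges are IAO charges and bond orders are Wiberg bond orders in the IAO basis, at B3LYP-D3(BJ)/def2-SVP. The breaking bond shows a bond order of 0.58 for C9-C3 at the transition state, and C9-C3 has made 44% of its change in bond order. For the other three ring bonds, the calculation shows a bond order of 1.31 for C9-C2, a bond order of 1.36 for N5-C3 and a bond order of 1.60 for C2-N5. Where does this put the saddle point between reactant and product? The transition state is central, and the path runs in one stage.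

Now the electrons. A charge at the saddle point needs its starting value beside it. C9 carries -0.14 e on C9 at the reactant end of the path and then -0.18 e on C9 at the transition state. C3 carries -0.13 e on C3 at the reactant end of the path and then -0.11 e on C3 at the transition state.

That leaves the price asked about at the start. Barriers are counted from the minimum at the reactant end of the path; unless something else is named they are given in free energy (harmonic, 1 atm), in the gas phase, at ωB97M-V/def2-TZVP//B3LYP-D3(BJ)/def2-SVP. The barrier in free energy (harmonic, 1 atm) above the minimum at the reactant end of the path in the gas phase, always with the saddle point and the minima on both sides as optimised at B3LYP-D3(BJ)/def2-SVP, comes to 34.8 kcal/mol at B3LYP-D3(BJ)/def2-SVP, 35.6 kcal/mol at B3LYP/6-31G(d), 38.9 kcal/mol at M06-2X/6-31G(d), 40.6 kcal/mol at ωB97X-D/def2-SVP and 38.1 kcal/mol at ωB97M-V/def2-TZVP. Does a continuum around the molecule alter that height? Going from the gas phase to the SMD (solvation model based on density) continuum model of acetonitrile at B3LYP-D3(BJ)/def2-SVP, in electronic energy, raises the barrier, counted from the reactant at its lowest located minimum, by 1.3 kcal/mol. Going from the gas phase to the SMD (solvation model based on density) continuum model of toluene at B3LYP-D3(BJ)/def2-SVP, in electronic energy, moves the barrier, counted from the reactant at its lowest located minimum, by 0.8 kcal/mol, which counts as about the same. Where does the step end? It closes with a reaction energy in free energy (harmonic, 1 atm) between the minima at the two ends of the path at ωB97M-V/def2-TZVP//B3LYP-D3(BJ)/def2-SVP in the gas phase that comes to -4.0 kcal/mol.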